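`C/[N+:6]([CH2-:5])=[CH:2]/[C:1](C)=[O:4].CO[C:9]#[CH:3]`

C2-C3 and C5-C9 are the bonds to be made in `C/[N+:6]([CH2-:5])=[CH:2]/[C:1](C)=[O:4].CO[C:9]#[CH:3]>>CO[C:9]1=[CH:3][C@H:2]([C:1](C)=[O:4])[N:6](C)[CH2:5]1`, and no pair of atoms bonded on the left side comes apart on the right. The step drawn here, read from left to right, is a 1,3-dipolar cycloaddition of an azomethine ylide to an alkyne.

The left side holds two molecules. The first, `[CH2-:5]/[N+:6](C)=[CH:2]\[C:1](C)=[O:4]`, is the azomethine ylide: N6 bears the formal positive charge and a double bond to C2, while C5, a methylene end, bears the formal negative charge. C2 carries one hydrogen and an acetyl group, whose carbonyl carbon is C1 and whose carbonyl oxygen is O4. The second molecule, `[CH:3]#[C:9]OC`, is a terminal alkyne with the triple bond C3-C9, where C3 carries a hydrogen and C9 a methoxy group. The right side holds one molecule, `CO[C:9]1=[CH:3][C@H:2]([C:1](C)=[O:4])[N:6](C)[CH2:5]1`. In it the hydrogen-bearing alkyne carbon C3 is bonded to the acetyl-bearing C2, and the methoxy-bearing alkyne carbon C9 is bonded to the methylene carbon C5. The two new bonds close a five-membered ring containing N6. C3-C9 drops to a double bond, the double bond between C2 and N6 appears as a single bond, and the formal charges on N6 and C5 are gone. C2 is a stereocentre in the product, drawn in one configuration.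

In this class two molecules become one; a single level serves throughout, B3LYP-D3(BJ)/def2-SVP in the gas phase, for geometries and harmonic frequencies too; each reaction energy is the difference between the separate, relaxed molecules of the two sides: what the product side has, less what the reactant side has. This step has an electronic reaction energy of -78.8 kcal/mol; with zero-point energy it stands at -74.4 kcal/mol: a correction of +4.4 kcal/mol. The correction is a change in zero-point energy, the energy that every vibration keeps even at absolute zero: where two molecules join, part of their translation and rotation turns into new vibrations, which add to the product side's zero-point energy. Whatever the class, over 22,029 computed steps in which two molecules become one, the largest with 28 non-hydrogen atoms, +4.5 kcal/mol is the median correction, and from +3.4 kcal/mol to +5.6 kcal/mol lie four in five; without a class to go by, the estimate is the electronic reaction energy plus 4.5 kcal/mol, give or take 1.1 kcal/mol. That count is mostly of cycloadditions, though, and a whole class of any kind can lie outside its margin. Narrowed to this class (482 counted steps) the median correction is +4.8 kcal/mol and four in five fall between +4.2 kcal/mol and +5.8 kcal/mol; this step's own correction lies inside that range. The class's rule gives a further step's reaction energy with zero-point energy as its electronic reaction energy plus 4.8 kcal/mol, give or take 1.0 kcal/mol (how far that range reaches from its median); a margin here is on the correction alone, not on the reaction energy's own accuracy. The coarser rule, worked on this step, gives -74.3 kcal/mol where the calculation has -74.4 kcal/mol: 0.1 kcal/mol apart, inside the coarser rule's margin of 1.1 kcal/mol. By the class's rule the estimate is -78.8 kcal/mol plus 4.8 kcal/mol, or -74.0 kcal/mol: a gap of 0.4 kcal/mol to the computed -74.4 kcal/mol, inside that rule's margin of 1.0 kcal/mol; here the coarser rule comes nearer.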